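On seeing the structures, the forecaster pictured an intramolecular attack of the dimethylamino nitrogen on the middle carbon of the allene. The open reactant is `[H]/N=[C:3](/[CH:1]=[C:8]=C)[N:4](C)C`, and the product is `[H]/N=[C:3]1/[CH-:1][C:8](=C)[N+:4]1(C)C`. As drawn, N4 carries two methyl groups and is bonded to C3, the carbon of the imine group. C3 is bonded to C1, and C1 is joined by a double bond to C8, the central carbon of the allene unit. One new bond is drawn: N4-C8 forms. The ring that arises holds four atoms, namely N4, C3, C1 and C8. In the product N4 bears a formal positive charge and C1 a formal negative charge, while C8 keeps its double bond to the outer methylene end.

The forecaster reasoned that closing so small a ring would compress the angle of attack at C8. It reasoned that the lone pair on nitrogen was already shared with the neighbouring imine unit, so that it would attack less readily. The allene should have to bend out of its linear shape before the central carbon accepts the pair, and that bending was expected to cost energy. The forecaster argued that separating charge with no surroundings to steady it would add a further cost. From these points a high barrier was expected. The forecaster thought that the ring-closed product should lie above the open reactant, so that the transition state should come late. The nitrogen-carbon contact at the saddle point was expected to be short for a forming bond.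

Now to the calculation, beginning with geometry. The reacting atoms form a ring of four atoms at the saddle point, and along the path the bonds change in one stage. The calculation gives N4-C8 at 1.91 Å at the transition state, to be set beside N4-C8 at 1.51 Å at the product end of the path. On conventions, the bond orders are of Wiberg's kind, in the IAO basis and the charges are IAO charges. The saddle point shows an N4-C8 bond order of 0.48 at the transition state, and N4-C8 has covered 53% of the way to its product bond order. Within the ring, the calculation gives a C1-C8 bond order of 1.51, a C3-C1 bond order of 1.18 and an N4-C3 bond order of 0.87. The charges on the two atoms that join are the next thing to ask about. The nitrogen carries -0.19 e on N4 at the reactant end of the path and -0.10 e on N4 at the transition state. For the carbon the calculation gives 0.04 e on C8 at the reactant end of the path and 0.14 e on C8 at the transition state.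

How high is the climb? As a convention, what follows is electronic energy at B3LYP-D3(BJ)/def2-SVP in the gas phase wherever nothing else is named, with each barrier counted from the minimum at the reactant end of the path. The calculation gives a 34.2 kcal/mol barrier in electronic energy above the minimum at the reactant end of the path at B3LYP-D3(BJ)/def2-SVP in the gas phase. For the step from one minimum to the other it gives a reaction energy of 19.4 kcal/mol in electronic energy between the minima at the two ends of the path at B3LYP-D3(BJ)/def2-SVP in the gas phase. With other functionals, on this one geometry the barrier in electronic energy above the minimum at the reactant end of the path in the gas phase comes to 36.4 kcal/mol at M06-2X/def2-TZVP, 35.5 kcal/mol at ωB97M-V/def2-TZVP and 34.2 kcal/mol at B3LYP-D3(BJ)/def2-SVP.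

The verdicts come item by item. On the barrier: the blind forecast of 34.0 kcal/mol for the barrier in electronic energy above the minimum at the reactant end of the path at B3LYP-D3(BJ)/def2-SVP in the gas phase came out 0.2 kcal/mol too low, which counts as a hit. On the forming bond: the blind forecast of 1.90 Å for N4-C8 at the transition state came out 0.01 Å too short, which counts as a hit. On the position of the saddle point along the path: the blind forecast that the transition state would be late does not hold: the transition state is central.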